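`C[c:6]1[n:2][n:7](-c2ccc(Cl)cc2)[c:3](=O)[o:4]1>>C[C:6]#[N+:2][N-:7]c1ccc(Cl)cc1.O=[C:3]=[O:4]`

`C[c:6]1[n:2][n:7](-c2c(F)c(F)c(F)c(F)c2F)[c:3](=O)[o:4]1>>C[C:6]#[N+:2][N-:7]c1c(F)c(F)c(F)c(F)c1F.O=[C:3]=[O:4]`

Read from left to right, both reactions drawn here are of one class: each is a loss of carbon dioxide from a 1,3,4-oxadiazol-2(3H)-one to a nitrile imine.

Both reactions start from the same five-membered ring, which runs through C6, N2, N7, C3 and O4, with O4 bonded to C6. C6 bears a methyl group, and C3 bears a carbonyl oxygen outside the ring. In the 4-chlorophenyl member and in the pentafluorophenyl member alike, two ring bonds break: C6-O4 breaks and N7-C3 breaks. The drawing has no new bond between atoms that were apart. In the drawn products, C6-N2 rises to a triple bond and C3-O4 rises to a double bond. The ring divides into two fragments: C6, N2 and N7 on one side; C3, O4 and the carbonyl oxygen on the other. The one group that is changed stands directly on N7, a ring atom at one end of a bond that breaks. The 4-chlorophenyl member has there a benzene ring attached through one carbon, with a chlorine atom at the opposite ring position. The pentafluorophenyl member has there a benzene ring attached through one carbon, with a fluorine atom on each of the other five ring carbons. Each reaction gives two products. One is carbon dioxide, built from C3, O4 and the carbonyl oxygen. The other is a nitrile imine, an open chain in which C6 keeps the methyl group, N2 carries a formal positive charge, and N7 carries a formal negative charge and keeps the changed group.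

All barriers here come from one level, B3LYP-D3(BJ)/def2-SVP, in the gas phase; gaps of 1.0 kcal/mol or less are left uncalled; one set of geometries, from B3LYP-D3(BJ)/def2-SVP, serves both kinds of energy, and the harmonic frequencies come from there too; either member's barrier starts from the reactant at its lowest located minimum; 298.15 K and 1 atm, ideal gas, are the conditions of the free energies.

In electronic energy the calculation gives 54.1 kcal/mol for the 4-chlorophenyl member and 50.9 kcal/mol for the pentafluorophenyl member; the pentafluorophenyl member's is the lower by 3.2 kcal/mol.

The 4-chlorophenyl member comes to a barrier of 48.2 kcal/mol in free energy, the pentafluorophenyl member to one of 46.2 kcal/mol: the two lie 2.0 kcal/mol apart, and the pentafluorophenyl member has the lower barrier.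

Between electronic energy and free energy the two barriers move by -5.9 kcal/mol (the 4-chlorophenyl member) and -4.7 kcal/mol (the pentafluorophenyl member); with its sign, as the pentafluorophenyl member's barrier less the 4-chlorophenyl member's, the gap reads -3.2 kcal/mol and then -2.0 kcal/mol: a move of 1.2 kcal/mol.

For the 86 pairs counted in this class, which 41 reactions make up, barriers move by 5.6 kcal/mol in the median, gaps by 0.5 kcal/mol, each taken without its sign; in eight of ten pairs the gap moves by 1.2 kcal/mol at most; where the gap is called in electronic energy, in 29 pairs, the order holds in free energy in 28, turns in none and is too close to call in 1; this pair is among those counted.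

As for a further pair of this class, take the gap in electronic energy as the estimate of the gap in free energy, usually to within 1.2 kcal/mol; against a gap's 0.5 kcal/mol, a barrier's own median move is 5.6 kcal/mol: twice as much or more; how true the harmonic treatment is lies outside these numbers.

With 1.2 kcal/mol, the move of this pair's gap lies within the 1.2 kcal/mol that eight of ten keep; the pair's order holds: the pentafluorophenyl member has the lower barrier in electronic energy and in free energy.

How often such an estimate holds was counted on some computed cases of the class; for further cases it may hold less often.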